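Let us put the ring on the board and read what is drawn. The reactant is `Cn1cn[cH:9][n:4]1`, a five-membered ring with three nitrogens and two carbons. C9 is a ring carbon that carries H9, and its direct neighbour in the ring is N4. On its other side N4 is joined to the ring nitrogen that bears the methyl group. C9 has a second ring nitrogen as its other neighbour. The product is `CN1C=[N+]=[C-:9][NH:4]1`, where C9 is drawn with a negative formal charge and the nitrogen beside it with a positive one.

Two bonds change. C9-H9 breaks. N4-H9 forms. The hydrogen moves from one ring atom to the adjacent one, so the reacting atoms C9, H9 and N4 close a ring of three atoms at the transition state. There is no second molecule on the board to carry the hydrogen across.

What would one guess from the drawing alone? The forecaster reasoned that a hydrogen bridging two directly bonded ring atoms should be expensive, and it reasoned that giving up the delocalized ring for a charge-separated product would add to the cost. The forecaster thought that the product would lie above the reactant, so the transition state should come late. The forecaster argued that the hydrogen would have to leave the carbon before it could reach bonding distance to the nitrogen, so C9-H9 was expected to change earlier than N4-H9. The forecaster pictured the motion as one continuous swing with one maximum, so the path should run in one stage.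

Now we walk the path, and we need our conventions on the board: unless something else is named, an energy here is an electronic energy at B3LYP-D3(BJ)/def2-SVP in the gas phase, and a barrier is counted from the minimum at the reactant end of the path. For the bonds, by bond order is meant the Wiberg bond order in the IAO basis, by charge the IAO charge.

We look at where H9 stands between its two partners on the way up to the saddle. The calculation gives us a point on that side: 29% into the stretch of the path in which the bonds change, the electronic energy at B3LYP-D3(BJ)/def2-SVP in the gas phase stands at 77.3 kcal/mol above the minimum at the reactant end of the path; N4-H9 is 1.39 Å long (bond order 0.21), C9-H9 is 1.23 Å long (0.70).

Where is the top of the path? According to the calculation, the transition state lies at 53% of the stretch of the path in which the bonds change. On its character: the blind forecast that the transition state would be late does not hold: judged by how far the bond changes have come, the transition state is central.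

How high is it? The calculation gives a barrier of 86.5 kcal/mol in electronic energy above the minimum at the reactant end of the path at B3LYP-D3(BJ)/def2-SVP in the gas phase. On the same geometries, the second level gives a barrier of 83.7 kcal/mol in electronic energy above the minimum at the reactant end of the path at ωB97M-V/def2-TZVP//B3LYP-D3(BJ)/def2-SVP in the gas phase. For the height, the blind forecast of 62.0 kcal/mol for the barrier in electronic energy above the minimum at the reactant end of the path at B3LYP-D3(BJ)/def2-SVP in the gas phase came out 24.5 kcal/mol too low.

Next we look at the same two distances beyond the saddle, on the product side. There the calculation shows that 73% into the stretch of the path in which the bonds change, the electronic energy at B3LYP-D3(BJ)/def2-SVP in the gas phase stands at 81.2 kcal/mol above the minimum at the reactant end of the path; N4-H9 is 1.09 Å long (bond order 0.71), C9-H9 is 1.54 Å long (0.17).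

Do the two bonds change one after the other? The calculation marks the midpoint of each: C9-H9 reaches half of its change at 47% of the stretch of the path in which the bonds change, and N4-H9 reaches half of its change at 49% of that stretch. On the sequence: the blind forecast that C9-H9 would change before N4-H9 along the path stays open: the calculation does not settle it.

What remains is the form of the profile between the two ends, and here the forecast that the path would run in one stage holds: the path has a single stage.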